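`O[CH3:5].C=[C:9](C)[NH2:4]`

Read as drawn, the reacting carbon C5 of methanol carries a hydroxyl group and three hydrogens, one of them the named H5, and the reacting carbon C9 of the amino alkene carries the amino nitrogen N4, a methyl group and a double bond to a terminal methylene carbon: `O[CH3:5].C=[C:9](C)[NH2:4]>>C=[C:9](C)[CH2:5]O.[NH3:4]`. The steps of one class all share one pattern of changing bonds between the same elements; in this step a carbon-carbon bond forms, a hydrogen-nitrogen bond forms, a carbon-hydrogen bond breaks and a carbon-nitrogen bond breaks; the members are steps that start from two molecules, taken from a public data set and computed anew. Membership goes by the changing bonds and by which of them share an atom, not by what else the molecules bear; the largest member has 10 non-hydrogen atoms. Methanol contributes C5 and H5 to the changing bonds, and the amino alkene contributes C9 and N4. N4 bears two hydrogens, and C9 is its one carbon neighbour. In this step C5-H5 breaks and C9-N4 breaks, and C5-C9 forms and H5-N4 forms. At the saddle point C5, H5, N4 and C9 form a ring of four atoms. The products are an allylic alcohol and ammonia. In the alcohol the new C5-C9 bond places a hydroxymethyl group on C9 where the amino group stood, and C5 now bears C9, the hydroxyl group and two hydrogens. In ammonia the new H5-N4 bond gives N4 its third hydrogen. Barriers from the separated molecules, in electronic energy, in the gas phase, on geometries optimised at B3LYP-D3(BJ)/def2-SVP. At M06-2X/def2-TZVP this step's barrier is 79.2 kcal/mol, at ωB97M-V/def2-TZVP 78.9 kcal/mol: a move by -0.3 kcal/mol. Its class, 130 steps computed alike, has a median of 0.0 kcal/mol for that change, with eight of ten from -0.9 kcal/mol to +0.5 kcal/mol: this step lies inside that span. In the median the class hardly moves, by 0.0 kcal/mol: what matters is the allowance; the barrier at ωB97M-V/def2-TZVP of a next step computed alike is estimated by its barrier at M06-2X/def2-TZVP with the class's median added, give or take 0.9 kcal/mol: eight of ten or more of the counted steps lay inside. With nothing added this step's barriers at M06-2X/def2-TZVP and at ωB97M-V/def2-TZVP lie 0.3 kcal/mol apart; once the median is added the distance is 0.3 kcal/mol (the sum: 79.2 kcal/mol): within the allowance. This step is itself among the 130 steps counted.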